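Question: how does the step `[H]/N=C/[CH:5]=[N:9]\[C:8](=C)[C:1](C)(C)[CH3:6]>>C[C:1](C)=[CH2:6].[H]/N=C/[CH2:5][N:9]=[C:8]=C` run, and how high is its barrier?

C1 carries two methyl groups and the methyl carbon C6, which bears H6, and C1 is bonded to C8. C8 carries a terminal methylene group and N9, and N9 is double-bonded to C5. C5 also carries a second imine group. The bonds that must change can be read off: C5-H6 forms, C6-H6 breaks and C1-C8 breaks, while C1-C6 rises to a double bond, C8-N9 rises to a double bond and C5-N9 drops to a single bond. At the transition state the reacting atoms form a ring of six atoms.

From these structures the forecaster expected a retro-ene fragmentation. It reasoned that both fragments would be closed-shell and reasonably stable, and that the imine carbon C5 would be a willing acceptor of H6. The lone pair on N9 should help polarise the transfer. Against this, the forecaster argued that the new cumulene at C8 would be a high-energy unit and that a carbon-carbon sigma bond would still have to break. The barrier should come from the balance of these two sides. The forecaster pictured a single concerted path with one transition state and no intermediate, so the bonds should change in one stage. The forecaster expected the hydrogen transfer to lead and the C1-C8 cleavage to complete behind it. That transition state should be central.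

What follows is electronic energy at B3LYP-D3(BJ)/def2-SVP in the gas phase wherever nothing else is named, with each barrier counted from the minimum at the reactant end of the path. Bond orders are Wiberg bond orders in the IAO basis.

Take H6 between C6 and C5, and the C1-C8 bond: at 25% of the stretch of the path in which the bonds change the electronic energy at B3LYP-D3(BJ)/def2-SVP in the gas phase is 39.6 kcal/mol above the minimum at the reactant end of the path, with C5-H6 at 1.85 Å (bond order 0.07), C6-H6 at 1.11 Å (0.88), C1-C8 at 2.01 Å (0.71).

Where does the transition state lie? The transition state comes at 61% of the stretch of the path in which the bonds change. The blind forecast that the transition state would be central holds: judged by how far the bond changes have come, the transition state is central.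

The climb comes out as a barrier in electronic energy above the minimum at the reactant end of the path at B3LYP-D3(BJ)/def2-SVP in the gas phase that comes to 60.0 kcal/mol. Beside it stands a barrier in electronic energy above the minimum at the reactant end of the path at ωB97M-V/def2-TZVP//B3LYP-D3(BJ)/def2-SVP in the gas phase that comes to 68.0 kcal/mol. On the height, the blind forecast of 42.0 kcal/mol for the barrier in electronic energy above the minimum at the reactant end of the path at B3LYP-D3(BJ)/def2-SVP in the gas phase lies 18.0 kcal/mol under the calculated value.

Do the bonds change in one stage or in several? The blind forecast that the path would run in one stage holds: along the path the bonds change in one stage.

Where along the stretch is each bond half changed? C5-H6 is half changed at 62% of the stretch of the path in which the bonds change; C6-H6 is half changed at 61% of that stretch; C1-C8 is half changed at 47% of that stretch. As to the sequence, the blind forecast that C5-H6 would change before C1-C8 along the path is one that the numbers lean against: they put C1-C8 ahead, though not by enough on every measure for a firm call.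

Back to H6 and the C1-C8 bond: at 99% of the stretch of the path in which the bonds change the electronic energy at B3LYP-D3(BJ)/def2-SVP in the gas phase is 42.8 kcal/mol above the minimum at the reactant end of the path, with C5-H6 at 1.10 Å (bond order 0.85), C6-H6 at 1.92 Å (0.05), C1-C8 at 2.71 Å (0.03).

At 99% of that stretch the path is not yet at its end: the energy there lies 13.7 kcal/mol above the minimum at the product end of the path. The calculation gives a reaction energy in electronic energy between the minima at the two ends of the path at B3LYP-D3(BJ)/def2-SVP in the gas phase that comes to 29.1 kcal/mol.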